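The reactant `O[c:3]1[cH:7]cc[nH:8]1` is a five-membered ring holding one nitrogen. C3 carries the hydroxyl group and is bonded within the ring to the nitrogen N8 on one side and to C7 on the other. C7 carries the hydrogen H7. In the product `O[C@@H:3]1[C-:7]=C[CH+][NH:8]1` the same hydrogen stands on C3, which now has four single bonds, while C7 is drawn with a negative formal charge and the carbon on the other side of N8 with a positive one. Two bonds to hydrogen are therefore at stake: C7-H7 breaks and C3-H7 forms. The three reacting atoms C3, C7 and H7 make up a ring of three atoms at the transition state, with the hydrogen bridging two neighbouring carbons.

From the structures alone a forecaster expected this shift to be very costly. The forecaster reasoned that the ring would give up its cyclic conjugation and that a charge-separated arrangement would be left behind. It reasoned that the nitrogen lone pair and the hydroxyl group could ease this penalty but could not remove it. The forecaster argued that a product standing so high above the reactant should pull the transition state toward the product side of the path. The forecaster thought that C7 would have to release H7 before C3 could take it up, so that C7-H7 should change before C3-H7. The forecaster pictured the migration as one smooth event over one saddle.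

Two conventions are needed for following the path. For the energies, what follows is electronic energy at B3LYP-D3(BJ)/def2-SVP in the gas phase wherever nothing else is named, with each barrier counted from the minimum at the reactant end of the path. For the bonds, by bond order is meant the Wiberg bond order in the IAO basis.

The place to look near the reactant end is the position of H7 between its two carbons: 20% into the stretch of the path in which the bonds change, the electronic energy at B3LYP-D3(BJ)/def2-SVP in the gas phase stands at 55.4 kcal/mol above the minimum at the reactant end of the path; C3-H7 is 1.60 Å long (bond order 0.13), C7-H7 is 1.18 Å long (0.79). The next thing to watch is where the hydrogen stands once the crossing has run to its product end, and what the energy is there: 97% into that stretch the energy stands at 71.0 kcal/mol; C3-H7 is 1.13 Å long (bond order 0.83), C7-H7 is 1.90 Å long (0.07).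

Between these two points lies the top of the profile, for which the calculation gives a 74.9 kcal/mol barrier in electronic energy above the minimum at the reactant end of the path at B3LYP-D3(BJ)/def2-SVP in the gas phase. On the same geometries the calculation gives a 71.2 kcal/mol barrier in electronic energy above the minimum at the reactant end of the path at ωB97M-V/def2-TZVP//B3LYP-D3(BJ)/def2-SVP in the gas phase. On the height, the blind forecast of 72.0 kcal/mol for the barrier in electronic energy above the minimum at the reactant end of the path at B3LYP-D3(BJ)/def2-SVP in the gas phase came out 2.9 kcal/mol too low.

Where along the bond changes does the top stand? In the calculation, the transition state lies at 60% of the stretch of the path in which the bonds change. On this question, the blind forecast that the transition state would be late holds: judged by how far the bond changes have come, the transition state is late.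

How do the two bonds to H7 compare along the way? The calculation finds that C7-H7 is half changed at 44% of the stretch of the path in which the bonds change, and that C3-H7 is half changed at 48% of that stretch. On the sequence, the blind forecast that C7-H7 would change before C3-H7 along the path stays open: the calculation does not settle it.

As for the number of events along the path, the forecast that the path would run in one stage holds: the path has a single stage.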